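Notes to self on the azide plus acrylonitrile cycloaddition, two orientations.

Start with what sits on the reacting atoms. The azide is `C[Si](C)(C)[N:5]=[N+:7]=[N-:4]`: N5 carries the trimethylsilyl group, N7 is the middle nitrogen with the formal positive charge, N4 is the terminal nitrogen with the formal negative charge. The alkene is `N#C[CH:8]=[CH2:6]`: C8 bears the cyano group and one hydrogen, C6 is the plain methylene end. Each partner has a substituted end and a bare end, and there are two ways to pair them up.

The fork, then. On the substituted carbon at substituted nitrogen path, N5-C8 forms and N4-C6 forms, giving `C[Si](C)(C)[N:5]1[N:7]=[N:4][CH2:6][C@H:8]1C#N`, where the silyl-bearing nitrogen and the cyano-bearing carbon are neighbours in the ring. On the substituted carbon at terminal nitrogen path, N5-C6 forms and N4-C8 forms, giving `C[Si](C)(C)[N:5]1[N:7]=[N:4][C@@H:8](C#N)[CH2:6]1`, where the cyano-bearing carbon is bonded to N4 and the methylene carbon to N5. Both products are five-membered rings holding three nitrogens and two carbons. In both drawings the alkene bond between C6 and C8 drops to a single bond, and N5-N7 drops to a single bond as well. At the saddle point of either path the reacting atoms form a ring of five atoms.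

Questions to carry forward. How long is each new bond at each transition state? Where along the path does each transition state sit? How high is each barrier from the common zero, and how far apart are the two? Which product side lies where in energy?

Geometry of the substituted carbon at substituted nitrogen path: in the optimised saddle point, N5-C8 at the transition state of the substituted carbon at substituted nitrogen path, 2.12 Å, is longer than N4-C6, 1.98 Å. Here the bond to the methylene end is N4-C6 and the bond to the cyano-bearing carbon is N5-C8.

Geometry of the substituted carbon at terminal nitrogen path: here N4-C8 at the transition state of the substituted carbon at terminal nitrogen path, 2.22 Å, is longer than N5-C6, 1.98 Å. The methylene end is now bonded to N5, and the cyano-bearing carbon to N4.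

For anything about how far bonds have come, note the convention: bond orders are Wiberg bond orders in the IAO basis, at B3LYP-D3(BJ)/def2-SVP. On position along the path, the transition state is central in both paths. Setting the two saddle points side by side, the two paths are about the same in the mean share of their change in bond order that the two forming bonds have made and the synchronicity, all at the transition state.

Now energies. Convention for these notes: the level is ωB97M-V/def2-TZVP//B3LYP-D3(BJ)/def2-SVP in the gas phase and the energies are given in electronic energy, unless something else is named; a barrier is counted from the separated molecules. From that common zero, the barrier in electronic energy above the separated molecules at ωB97M-V/def2-TZVP//B3LYP-D3(BJ)/def2-SVP in the gas phase on the substituted carbon at terminal nitrogen path, 19.8 kcal/mol, and that on the substituted carbon at substituted nitrogen path, 19.5 kcal/mol, are about the same. For the gap itself, the barrier in electronic energy above the separated molecules at ωB97M-V/def2-TZVP//B3LYP-D3(BJ)/def2-SVP in the gas phase of the substituted carbon at substituted nitrogen path and that of the substituted carbon at terminal nitrogen path lie 0.3 kcal/mol apart, which counts as about the same.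

Product side next. The calculation finds that the reaction energy in electronic energy between the separate, relaxed molecules of the two sides at ωB97M-V/def2-TZVP//B3LYP-D3(BJ)/def2-SVP in the gas phase on the substituted carbon at substituted nitrogen path, -21.5 kcal/mol, is lower than that on the substituted carbon at terminal nitrogen path, -19.7 kcal/mol.

One more check for my own later use, the barriers taken at the level of the geometries themselves: the barrier in electronic energy above the separated molecules at B3LYP-D3(BJ)/def2-SVP in the gas phase on the substituted carbon at substituted nitrogen path, 13.4 kcal/mol, is lower than that on the substituted carbon at terminal nitrogen path, 14.7 kcal/mol. I keep this next to the gap quoted above and leave the two statements standing as they are.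

Verdict on the fork: the substituted carbon at substituted nitrogen path and the substituted carbon at terminal nitrogen path lie too close to name a winner.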